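Read the ring of `CC(C)C[C:8]1=[CH:6][CH2:1][C:2](=[O:7])[CH2:4]1` as drawn before asking for any energy. It has five members. The carbonyl carbon C2 carries O7 and sits between two methylene groups, C1 and C4. C1 is joined to C6, which bears one hydrogen, and C4 is joined to C8, which bears the isobutyl group. C6 and C8 share the ring's double bond.

The products are `[CH2:1]=[CH:6][C:8](=[CH2:4])CC(C)C` and `[C-:2]#[O+:7]`. For carbon monoxide to leave, C1-C2 breaks and C4-C2 breaks. In the carbon chain that remains, C1-C6 rises to a double bond, C8-C4 rises to a double bond, and C6-C8 drops to a single bond; in the departing carbon monoxide, C2-O7 rises to a triple bond.

How high is the saddle point of this step? A sceptic asks at once: high in which kind of energy, counted from where, and by which method? The convention has to come ahead of the number: barriers are counted from the reactant at its lowest located minimum; unless something else is named they are given in electronic energy, in the gas phase, at ωB97M-V/def2-TZVP//B3LYP-D3(BJ)/def2-SVP. Under that convention the calculation gives a 56.8 kcal/mol barrier in electronic energy above the reactant at its lowest located minimum at ωB97M-V/def2-TZVP//B3LYP-D3(BJ)/def2-SVP in the gas phase.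

What does the vibrational ground state do to this figure? With it included, the same saddle point shows a 54.5 kcal/mol barrier in electronic energy with zero-point energy above the reactant at its lowest located minimum at ωB97M-V/def2-TZVP//B3LYP-D3(BJ)/def2-SVP in the gas phase. And the thermal terms? They lead to a 54.9 kcal/mol barrier in enthalpy above the reactant at its lowest located minimum at ωB97M-V/def2-TZVP//B3LYP-D3(BJ)/def2-SVP in the gas phase. Next in line is the free energy, and the step has a 53.9 kcal/mol barrier in free energy (harmonic, 1 atm) above the reactant at its lowest located minimum at ωB97M-V/def2-TZVP//B3LYP-D3(BJ)/def2-SVP in the gas phase. For the size of that last move, going from electronic energy to free energy (harmonic, 1 atm) at B3LYP-D3(BJ)/def2-SVP in the gas phase lowers the barrier, counted from the reactant at its lowest located minimum, by 2.9 kcal/mol.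

Does the handling of the softest vibrations matter here? Treated the other way, they leave a 54.0 kcal/mol barrier in free energy (low modes after Grimme, 1 atm) above the reactant at its lowest located minimum at ωB97M-V/def2-TZVP//B3LYP-D3(BJ)/def2-SVP in the gas phase.

Now hold the kind of energy fixed and ask what the method does. What do other functionals and basis sets make of the very same geometries? Side by side, with the saddle point and the minima on both sides kept as optimised at B3LYP-D3(BJ)/def2-SVP, the barrier in electronic energy above the reactant at its lowest located minimum in the gas phase comes to 54.4 kcal/mol at B3LYP-D3(BJ)/def2-SVP, 59.5 kcal/mol at ωB97X-D/6-311+G(d,p), 62.9 kcal/mol at ωB97X-D/def2-SVP and 56.8 kcal/mol at ωB97M-V/def2-TZVP. Against the geometry's own method, in electronic energy in the gas phase, the change from B3LYP-D3(BJ)/def2-SVP to ωB97X-D/6-311+G(d,p)//B3LYP-D3(BJ)/def2-SVP raises the barrier, counted from the reactant at its lowest located minimum, by 5.2 kcal/mol. For the other single point of that functional, in electronic energy in the gas phase, the change from B3LYP-D3(BJ)/def2-SVP to ωB97X-D/def2-SVP//B3LYP-D3(BJ)/def2-SVP raises the barrier, counted from the reactant at its lowest located minimum, by 8.6 kcal/mol.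

One question is left, that of the reference concentration. The standard state of a free energy for dissolved species is the agreed concentration of one mole per litre at which every species is taken, in place of the pressure of one atmosphere used for gases. On that footing the step shows a 53.9 kcal/mol barrier in free energy (harmonic, 1 M) above the reactant at its lowest located minimum at ωB97M-V/def2-TZVP//B3LYP-D3(BJ)/def2-SVP in the gas phase.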